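`c1ccc([C:4]2=[N:8][C@@H:9](c3ncco3)[CH2:2]2)cc1`

As drawn, the four-membered ring of the reactant holds C2, C4, N8 and C9. A phenyl group sits on C4, the carbon of the ring's carbon-nitrogen double bond. An oxazole ring and one hydrogen sit on C9, the neighbour of N8, and C2 is a methylene group joined to both C4 and C9. The step under discussion is `c1ccc([C:4]2=[N:8][C@@H:9](c3ncco3)[CH2:2]2)cc1>>c1ccc([C:4](/[N:8]=[CH:9]\c2ncco2)=[CH2:2])cc1`.

The step drawn here, read from left to right, is a four-electron ring opening of a 1-azetine.

Comparing the two structures, C2-C9 breaks, C4-N8 drops to a single bond, C2-C4 rises to a double bond and N8-C9 rises to a double bond. In the open-chain product, C4 keeps the phenyl group and carries a methylene end, while C9 keeps the oxazole ring.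

How high is the saddle point between these two structures? And when a figure is quoted for that height, what kind of energy is it, and from which minimum is it counted? For what comes next, barriers are counted from the reactant at its lowest located minimum; unless something else is named they are given in electronic energy, in the gas phase, at ωB97M-V/def2-TZVP//B3LYP-D3(BJ)/def2-SVP. On that footing the step faces a barrier of 38.7 kcal/mol in electronic energy above the reactant at its lowest located minimum at ωB97M-V/def2-TZVP//B3LYP-D3(BJ)/def2-SVP in the gas phase.

What becomes of that figure when the vibrations enter? With the zero-point term included, the step has a barrier of 36.9 kcal/mol in electronic energy with zero-point energy above the reactant at its lowest located minimum at ωB97M-V/def2-TZVP//B3LYP-D3(BJ)/def2-SVP in the gas phase. Going from electronic energy to electronic energy with zero-point energy at B3LYP-D3(BJ)/def2-SVP in the gas phase lowers the barrier, counted from the reactant at its lowest located minimum, by 1.8 kcal/mol.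

The enthalpy of activation is the difference in enthalpy between the saddle point and the starting minimum. For this step the calculation arrives at a barrier of 36.8 kcal/mol in enthalpy above the reactant at its lowest located minimum at ωB97M-V/def2-TZVP//B3LYP-D3(BJ)/def2-SVP in the gas phase.

Free energy comes next, and here the treatment of the vibrations and the standard state are both matters of choice. The harmonic treatment yields a barrier of 37.4 kcal/mol in free energy (harmonic, 1 atm) above the reactant at its lowest located minimum at ωB97M-V/def2-TZVP//B3LYP-D3(BJ)/def2-SVP in the gas phase. With the low modes handled differently, the step has a barrier of 37.1 kcal/mol in free energy (low modes after Grimme, 1 atm) above the reactant at its lowest located minimum at ωB97M-V/def2-TZVP//B3LYP-D3(BJ)/def2-SVP in the gas phase. The standard state is the remaining choice, and the harmonic treatment then yields a barrier of 37.4 kcal/mol in free energy (harmonic, 1 M) above the reactant at its lowest located minimum at ωB97M-V/def2-TZVP//B3LYP-D3(BJ)/def2-SVP in the gas phase. With both choices made, the computed value is a barrier of 37.1 kcal/mol in free energy (low modes after Grimme, 1 M) above the reactant at its lowest located minimum at ωB97M-V/def2-TZVP//B3LYP-D3(BJ)/def2-SVP in the gas phase.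

From where is the count taken? Each figure so far starts at the reactant at its lowest located minimum. The path itself also has a minimum at its reactant end, and that minimum is a starting point of its own. Counted from there, the step has a barrier of 38.4 kcal/mol in electronic energy above the minimum at the reactant end of the path at ωB97M-V/def2-TZVP//B3LYP-D3(BJ)/def2-SVP in the gas phase.

Where does the step lead? The path has a reaction energy in electronic energy between the minima at the two ends of the path at ωB97M-V/def2-TZVP//B3LYP-D3(BJ)/def2-SVP in the gas phase that comes to 3.6 kcal/mol. The same path also has a reaction energy in electronic energy between the minima at the two ends of the path at B3LYP-D3(BJ)/def2-SVP in the gas phase that comes to -2.2 kcal/mol.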